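The step is drawn as `CCC[C:1]#[N+:9][S-:3].C[C:4](C)=[CH2:5]>>CCC[C:1]1=[N:9][S:3][CH2:5][C:4]1(C)C`. As drawn, from left to right, this step is a 1,3-dipolar cycloaddition of a nitrile sulfide to an alkene. In the nitrile sulfide, a propyl chain sits on C1, which is joined by a triple bond to N9. N9 carries a formal positive charge and is bonded to the terminal S3, which carries a formal negative charge and bears no other group. The alkene carries two methyl groups on C4, and the other end of its double bond, C5, is a methylene carbon with two hydrogens. The product is a five-membered ring of C1, N9, S3, C5 and C4, and it carries no formal charges. Two bonds form: C1-C4 joins the propyl-bearing carbon to the carbon with the two methyl groups, and S3-C5 joins the terminal sulfur to the methylene carbon. C1-N9, a triple bond in the nitrile sulfide, is a double bond in the product, and C4-C5 drops to a single bond. The structures are the gas-phase ones throughout, and a solvent model is laid on them in single-point calculations; a barrier is counted from the separated molecules; one level serves throughout, B3LYP-D3(BJ)/def2-SVP, and the energies are electronic. For this step the calculation gives a barrier of 8.7 kcal/mol in the gas phase and of 10.5 kcal/mol in a conductor-like polarizable continuum model of toluene, and the shift is +1.8 kcal/mol. Taking the 570 counted steps of the class together, the shift of the barrier has +1.4 kcal/mol as its median and +0.9 kcal/mol to +2.3 kcal/mol as the span of eight in ten; this step is one of the counted; it lies within that span. As for a further step of this class, the class's rule gives that step's barrier in the conductor-like model of toluene as the one in the gas phase plus 1.4 kcal/mol, plus or minus 0.9 kcal/mol, the farthest that the span runs from its median; the margin is on the shift alone, not on how true the continuum model is; at 0.9 kcal/mol the margin is over half of the median's 1.4 kcal/mol: the rule says which way the barrier shifts rather than how far. With this step's own numbers the rule reads 8.7 kcal/mol plus 1.4 kcal/mol, or 10.1 kcal/mol; in the conductor-like model of toluene the calculation finds 10.5 kcal/mol, so that 0.4 kcal/mol lies between the two, inside the margin; with nothing added the gap would be 1.8 kcal/mol.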